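What kind of reaction is `CC/[CH:3]=[N+:2](/C)[CH2-:5].C/[CH:7]=[CH:9]\CC#N>>CC[C@@H:3]1[N:2](C)[CH2:5][C@H:7](C)[C@@H:9]1CC#N`?

The step drawn here, read from left to right, is a 1,3-dipolar cycloaddition of an azomethine ylide to an alkene.

Let us take it slowly and begin at the reactant end, with the two partners as drawn, `CC/[CH:3]=[N+:2](/C)[CH2-:5]` and `C/[CH:7]=[CH:9]\CC#N`. On the ylide side, C3 carries an ethyl group and one hydrogen and stands double-bonded to N2. N2 also carries a methyl group and C5, a methylene end. N2 bears the positive formal charge and C5 the negative one. On the alkene side, C7 and C9 are joined by the double bond. C7 carries a methyl group and C9 a cyanomethyl group.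

Now compare the two sides of the arrow. Two bonds form: C3-C9 and C5-C7. The ring in the product, `CC[C@H:3]1[C@@H:9](CC#N)[C@@H:7](C)[CH2:5][N:2]1C`, has five atoms: N2, C3, C9, C7 and C5. C3-N2 drops to a single bond, and C9-C7 drops to a single bond. The formal charges on N2 and C5 are gone in the product. C3 keeps its ethyl group, C7 and N2 their methyl groups, and C9 its cyanomethyl group. The path that the calculation follows is the exo one.

That leaves three things open: where the transition state lies, how high the barrier is, and how far the forming bonds have come at that point.

Two conventions come next. Unless something else is named, an energy here is an electronic energy at B3LYP-D3(BJ)/def2-SVP in the gas phase and a barrier is counted from the complex of the two partners. Bond orders are Wiberg bond orders in the IAO basis.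

Keep your eye on the pairs C3 with C9 and C5 with C7. Once 2% of the stretch of the path in which the bonds change lies behind, the electronic energy at B3LYP-D3(BJ)/def2-SVP in the gas phase has come to 1.5 kcal/mol above the complex of the two partners; C3-C9 measures 2.85 Å (bond order 0.08), C5-C7 measures 2.84 Å (0.09).

Where does the transition state lie? The transition state comes at 34% of the stretch of the path in which the bonds change.

How high is the barrier there? The calculation gives a 3.7 kcal/mol barrier at B3LYP-D3(BJ)/def2-SVP in the gas phase, in electronic energy, above the complex of the two partners. Alongside it stands a 5.4 kcal/mol barrier at ωB97M-V/def2-TZVP//B3LYP-D3(BJ)/def2-SVP in the gas phase, in electronic energy, above the complex of the two partners.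

How far have the two forming bonds come at the transition state? At the transition state the two forming bonds stand, on average, at 24% of their change in bond order; under 40% counts as early and over 60% as late, so it is early; the per cent of the stretch measures something else, the place on the way. The path has a single stage.

Now look again at C3-C9 and C5-C7, the two forming bonds. Once 77% of the stretch of the path in which the bonds change lies behind, the electronic energy at B3LYP-D3(BJ)/def2-SVP in the gas phase has come to 19.6 kcal/mol below the complex of the two partners; C3-C9 measures 2.03 Å (bond order 0.75), C5-C7 measures 1.89 Å (0.81).

From the point at 77% of that stretch the energy has 36.8 kcal/mol yet to fall to the minimum at the product end of the path. The computed step has a -56.4 kcal/mol reaction energy at B3LYP-D3(BJ)/def2-SVP in the gas phase, in electronic energy, between the minima at the two ends of the path.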